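`C[C@@:8]1(c2ccc(Cl)cc2)[CH:3]=[CH:9][CH2:1][S:7]1(=O)=O`

The bonds at stake are C8-S7 and C1-S7, both in the ring of the reactant in `C[C@@:8]1(c2ccc(Cl)cc2)[CH:3]=[CH:9][CH2:1][S:7]1(=O)=O>>C/[C:8](c1ccc(Cl)cc1)=[CH:3]/[CH:9]=[CH2:1].O=[S:7]=O`. As drawn, from left to right, this step is a cheletropic loss of sulfur dioxide from a 3-sulfolene to a diene. The reactant is a five-membered ring of four carbons and one sulfur, running S7, C8, C3, C9, C1 and back to S7. S7 carries two oxygens, each drawn with a double bond. C8 is the ring carbon with no hydrogen: besides S7 and C3 it bears a methyl group and a para-chlorophenyl group, and as drawn it is a stereocentre. C3 and C9 carry one hydrogen each and share the only carbon-carbon double bond of the ring. C1 is a methylene carbon, bonded to C9 and S7. Two bonds break, C8-S7 and C1-S7, and these are the only links between S7 and the carbon skeleton. S7 departs with both of its oxygens as sulfur dioxide. No bond forms between atoms that are unbonded in the reactant. Three carbon-carbon bonds change order instead: C8-C3 rises to a double bond, C9-C1 rises to a double bond, and C3-C9 drops to a single bond. The methyl group, the para-chlorophenyl group and its chlorine stand outside the list of changing bonds. In the product the ring is gone. The four carbons form an open chain, with C8 at one end, holding its two substituents and no longer a stereocentre, and C1 at the other as a methylene end. As drawn, the methyl group and C9 stand on opposite sides of the C8-C3 double bond. B3LYP-D3(BJ)/def2-SVP, gas phase, for energies, geometries and harmonic frequencies alike; in this class one molecule passes through the saddle point, and both barriers count from the reactant at its lowest located minimum. The energy that vibrations keep at absolute zero, the zero-point energy, differs between starting point and saddle point: that difference is added. 17.9 kcal/mol in electronic energy, 15.6 kcal/mol with zero-point energy: a correction of -2.3 kcal/mol. 488 reactions counted for the class: a median correction of -2.0 kcal/mol, four in five between -2.2 kcal/mol and -1.7 kcal/mol. Among these reactions a correction of -2.0 kcal/mol brought the electronic barrier to the one with zero-point energy, within a margin of 0.3 kcal/mol, in at least four cases in five. Here: 15.9 kcal/mol with the median correction, 15.6 kcal/mol by the calculation: 0.3 kcal/mol apart, inside the margin. B3LYP-D3(BJ)/def2-SVP puts this step's electronic barrier too low: on the same geometries ωB97M-V/def2-TZVP gives 31.8 kcal/mol.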